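On the left of `Br[C:8](=[CH2:7])[N-:3][N+:6]#[C:1]c1ccccc1>>Br[C:8]1=[N:3][N:6]=[C:1](c2ccccc2)[CH2:7]1`, a phenyl group sits on C1, a bromine atom on C8, and two hydrogen atoms on C7, the methylene end of the double bond C8-C7. The step drawn here, read from left to right, is a 1,5-electrocyclisation of an N-vinyl nitrile imine. The left-hand molecule is an open chain of five atoms, running C7, C8, N3, N6, C1, with a formal negative charge on N3, a formal positive charge on N6, and a triple bond C1-N6 at its far end. The right-hand molecule is a five-membered ring that holds two adjacent nitrogen atoms and a methylene carbon, and it carries no formal charge. The one new bond is C1-C7, which joins the two ends of the chain and closes the ring. The drawing marks no bond as broken outright: what disappears is multiple-bond character. C8-C7 drops to a single bond. N3-C8 rises to a double bond. C1-N6, triple on the left, is a double bond on the right. Both formal charges of the left-hand molecule are gone on the right.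

Everything here is at B3LYP-D3(BJ)/def2-SVP in the gas phase, the geometries and harmonic frequencies too; for both reaction energies the reactant side's energy is taken off the product side's: a difference between the reactant and the product, each at its lowest located minimum; in this class one molecule becomes another. This step's reaction energy: -36.3 kcal/mol in electronic energy, -34.6 kcal/mol with zero-point energy; the correction is +1.7 kcal/mol. Every vibration keeps some energy even at absolute zero, its zero-point energy; as many molecules leave as entered, and what changes is how stiff the vibrations are. Taking every class together, over 14,077 computed steps in which one molecule becomes another, none larger than 26 non-hydrogen atoms, the median of the corrections is 0.0 kcal/mol and four in five fall between -0.9 kcal/mol and +1.8 kcal/mol; for a step whose class is not counted, that gives: the electronic reaction energy as it stands, margin 1.8 kcal/mol. Narrowed to this class (133 counted steps) the median correction is +1.5 kcal/mol and four in five fall between +1.2 kcal/mol and +1.7 kcal/mol; this step's own correction lies at the upper end of that range. On a further step of the class the estimate of the reaction energy with zero-point energy is its electronic reaction energy plus 1.5 kcal/mol, give or take 0.3 kcal/mol, as far as that range reaches from the median; a margin here is on the correction alone, not on the reaction energy's own accuracy. On this step the coarser rule adds nothing: -36.3 kcal/mol against -34.6 kcal/mol computed, 1.7 kcal/mol apart, inside the coarser rule's margin of 1.8 kcal/mol. With the class known, -36.3 kcal/mol plus 1.5 kcal/mol comes to -34.8 kcal/mol, which leaves 0.2 kcal/mol to the computed -34.6 kcal/mol, inside the class's margin of 0.3 kcal/mol; the nearer estimate is the class's. With the geometries unchanged, a better level, ωB97M-V/def2-TZVP, gives this step an electronic reaction energy of -48.9 kcal/mol.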